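`C[Si](C)(C)[CH:7]=[N+:3]=[N-:4].c1coc([C:1]#[CH:9])n1`

Look at the ring of five atoms in which the bonds change: C7, N3, N4, C1 and C9. Three of them come from the diazo compound and two from the alkyne. Here is the step as drawn: `C[Si](C)(C)[CH:7]=[N+:3]=[N-:4].c1coc([C:1]#[CH:9])n1>>C[Si](C)(C)[C@@H:7]1[N:3]=[N:4][C:1](c2ncco2)=[CH:9]1`. As drawn, from left to right, this step is a 1,3-dipolar cycloaddition of a diazo compound to an alkyne.

In the diazo compound `C[Si](C)(C)[CH:7]=[N+:3]=[N-:4]`, C7 carries a hydrogen and the trimethylsilyl group and is joined to N3, which is joined to N4. In the alkyne `[CH:9]#[C:1]c1ncco1`, C1 carries the oxazole ring and C9 carries the terminal hydrogen. Which bonds have to form? C7-C9 forms and N4-C1 forms, so a ring closes. C7-N3 drops to a single bond. C9-C1 is a triple bond in the alkyne and a double bond in the ring. In the new ring, C7 is the carbon with the hydrogen and the trimethylsilyl group, N3 and N4 are joined by a double bond, and C1 still carries the oxazole ring. Two new bonds, then, and you will want to know how they share the path.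

Now the convention for the energies: unless the sentence names something else, read every energy as electronic energy at B3LYP-D3(BJ)/def2-SVP in the gas phase and every barrier as measured from the complex of the two partners. And by bond order is meant the Wiberg bond order in the IAO basis.

How high is the barrier? The climb comes out as a barrier of 18.2 kcal/mol at B3LYP-D3(BJ)/def2-SVP in the gas phase, in electronic energy, above the complex of the two partners, with a barrier of 20.3 kcal/mol at ωB97M-V/def2-TZVP//B3LYP-D3(BJ)/def2-SVP in the gas phase, in electronic energy, above the complex of the two partners beside it. Where on the path does the transition state lie? The transition state comes at 29% of the stretch of the path in which the bonds change. Judged by how far the bond changes have come at the transition state, 26% on average (under 40% early, over 60% late), the transition state is early; the per cent of the stretch says where it lies on the way, which is another measure.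

Do the two new bonds change together, or one after the other? Along the path C7-C9 changes before N4-C1. In numbers, C7-C9 reaches half of its change at 38% of the stretch of the path in which the bonds change, and N4-C1 reaches half of its change at 64% of that stretch. Along the path the bonds change in one stage. Which of the two has come further at the transition state? At the transition state, C7-C9 is further along than N4-C1.

Now look at C7-C9 and N4-C1 once more. The point at 49% of the stretch of the path in which the bonds change has an electronic energy at B3LYP-D3(BJ)/def2-SVP in the gas phase of 8.8 kcal/mol above the complex of the two partners, with 1.81 Å for C7-C9 (bond order 0.75), 2.28 Å for N4-C1 (0.42).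

Then take C7-C9 and N4-C1 again. The point at 98% of that stretch has an energy of -38.3 kcal/mol, with 1.49 Å for C7-C9 (bond order 1.07), 1.50 Å for N4-C1 (1.07).

The path goes on beyond the point at 98% of that stretch: the energy there is still 12.8 kcal/mol above the minimum at the product end of the path. The calculation gives a reaction energy of -51.1 kcal/mol at B3LYP-D3(BJ)/def2-SVP in the gas phase, in electronic energy, between the minima at the two ends of the path.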